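`C/[N:3]=[CH:8]/[CH:1]=[C:9](/c1ccc(C#N)cc1)[CH3:4]>>C[NH:3]/[CH:8]=[CH:1]\[C:9](c1ccc(C#N)cc1)=[CH2:4]`

`C/[N:3]=[CH:8]/[CH:1]=[C:9](/c1cccc([N+](=O)[O-])c1)[CH3:4]>>C[NH:3]/[CH:8]=[CH:1]\[C:9](c1cccc([N+](=O)[O-])c1)=[CH2:4]`

Read from left to right, both reactions drawn here are of one class: each is a [1,5] sigmatropic shift of hydrogen from a methyl group, cis to the imine carbon and facing the lone pair of nitrogen, to the nitrogen of a 1-azadiene, giving a dienamine.

Both reactions share one chain of atoms and one set of bond changes. In the 4-cyanophenyl member and in the 3-nitrophenyl member alike, the reactant is an imine whose nitrogen, N3, carries a methyl group and is double-bonded to C8. C8 is joined by a single bond to C1, C1 is double-bonded to C9, and C9 carries the methyl carbon C4, which holds H4 among its three hydrogens. In each reaction the bond H4-N3 forms and the bond H4-C4 breaks, in the same step. Along the chain, C4-C9 rises to a double bond, C9-C1 drops to a single bond, C1-C8 rises to a double bond and C8-N3 drops to a single bond.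

The two members differ in the aryl group on C9 alone. The 4-cyanophenyl member has there a benzene ring with a cyano group para to the ring carbon attached to C9; the 3-nitrophenyl member has a benzene ring with a nitro group meta to that carbon. The ring thus stands directly on C9, an atom of the reacting chain and the neighbour of C4, while the cyano and nitro groups themselves sit further off, on the ring. Each product carries the former H4 on N3, which keeps its methyl group, and has C4 as a methylene end on C9.

The barriers are given at B3LYP-D3(BJ)/def2-SVP, in the gas phase, all of them; no structure is optimised anew for the other kind of energy: geometries and harmonic frequencies are those of B3LYP-D3(BJ)/def2-SVP; the zero of both barriers is the reactant at its lowest located minimum; at 1.0 kcal/mol or less a gap counts as too close to call; 298.15 K and 1 atm, ideal gas, are the conditions of the free energies. In electronic energy the barrier is 25.2 kcal/mol for the 4-cyanophenyl member and 24.2 kcal/mol for the 3-nitrophenyl member; with 1.0 kcal/mol between the two, the barriers are too close to call. In free energy the calculation gives 23.4 kcal/mol for the 4-cyanophenyl member and 22.2 kcal/mol for the 3-nitrophenyl member; between the two lies a gap of 1.2 kcal/mol, the 3-nitrophenyl member being the lower. The barriers move by -1.8 kcal/mol for the 4-cyanophenyl member and by -2.0 kcal/mol for the 3-nitrophenyl member between electronic energy and free energy; the 3-nitrophenyl member's barrier less the 4-cyanophenyl member's makes a gap of -1.0 kcal/mol before the change and of -1.2 kcal/mol after, a move of 0.2 kcal/mol. With 163 pairs of 135 reactions of this class counted, a gap moves by 0.3 kcal/mol in the median where a barrier moves by 1.9 kcal/mol (sizes alone), and by 0.7 kcal/mol or less in eight pairs of ten; 91 of the pairs have a gap that is called in electronic energy: in free energy the order is kept in 83 of these, turned round in none and too close to call in 8; this pair is among those counted. Turning to a further pair of the class, the estimate of the gap in free energy is the gap in electronic energy, to within 0.7 kcal/mol in eight cases of ten; against a gap's 0.3 kcal/mol, a barrier's own median move is 1.9 kcal/mol: twice as much or more; none of these numbers says how accurate the harmonic treatment is. The gap of this pair moves by 0.2 kcal/mol, which lies within the 0.7 kcal/mol that covers eight cases of ten; the order of the two is too close to call in electronic energy and called in free energy, with the 3-nitrophenyl member the lower.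

How often such an estimate holds was counted on some computed cases of the class; for further cases it may hold less often.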